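In the reaction `CC(=O)OC[C:5]1=[C:1](C(F)(F)F)[O:7][C:4](=[O:10])[C:9]1=[O:6]>>CC(=O)OC[C:5]([C:1](C(F)(F)F)=[O:7])=[C:9]=[O:6].[C-:4]#[O+:10]`, no new bond has to be made and two have to be broken: O7-C4 and C4-C9. Both lie at C4, and that atom leaves with O10 as carbon monoxide, `[C-]#[O+]`.

The reactant `CC(=O)OC[C:5]1=[C:1](C(F)(F)F)[O:7][C:4](=[O:10])[C:9]1=[O:6]` is a five-membered ring of C5, C1, O7, C4 and C9. C5 and C1 share the ring's carbon-carbon double bond; C5 carries the acetoxymethyl group and C1 the trifluoromethyl group. C9 and C4 are neighbouring carbonyl carbons, with O6 on C9 and O10 on C4, and O7 links C4 back to C1. Of the five ring bonds, two are lost, and the three that stay, C5-C1, O7-C1 and C9-C5, all end with a different order as drawn.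

The bookkeeping can be done atom by atom once C4 is taken out. O7 is left with C1 as its only neighbour, and O7-C1 rises to a double bond. C1 thereby becomes a ketone carbon, still holding the trifluoromethyl group. C9 is left with O6 and C5 as its neighbours, and C9-C5 rises to a double bond. C5 cannot keep a double bond on both sides, and C5-C1 drops to a single bond. C4-O10, a double bond in the ring, becomes the triple bond of the departing molecule. The organic product `CC(=O)OC[C:5](=[C:9]=[O:6])[C:1](=[O:7])C(F)(F)F` is an open-chain ketene: C9 is double-bonded to both C5 and O6, and C5 bears the trifluoroacetyl group and the acetoxymethyl group. The acetoxymethyl and trifluoromethyl groups keep all their bonds as drawn.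

How high is the barrier to this ring opening? Energies are electronic, at B3LYP-D3(BJ)/def2-SVP; the barrier is counted from the minimum at the reactant end of the path; each number in a solvent rests on single points at the gas-phase geometries and is set against the gas phase; 0.5 kcal/mol or less counts as about the same. For this step the calculation finds a barrier of 26.8 kcal/mol in the gas phase. Acetonitrile raises the barrier by 1.8 kcal/mol in the conductor-like model and raises it by 3.1 kcal/mol in SMD. Toluene raises the barrier by 1.0 kcal/mol in the conductor-like model and raises it by 2.0 kcal/mol in SMD. Of the two solvents in the conductor-like model, acetonitrile gives the higher barrier, by 0.8 kcal/mol. By charge is meant the IAO charge. The labelled atoms are the ring carbons C1, C4, C5 and C9, the ring oxygen O7 and the carbonyl oxygens O6 and O10; at them O7-C4 and C4-C9 break, O7-C1 and C9-C5 each rise to a double bond, C5-C1 drops to a single bond, and C4-O10 becomes a triple bond. Signs aside, the labelled atoms bear about as much charge at the transition state as at the reactant end of the path. In every 100 steps computed alike whose labelled atoms bear about as much charge, signs aside, at the transition state, acetonitrile in the conductor-like model lowers the barrier in 47, raises it in 18 and leaves it about the same in 35: this step belongs to the 18 with the higher barrier; in SMD acetonitrile raises this step's barrier.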